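`CO[C:8]([O:4][CH2:1][C:2](c1cccc(F)c1)=[CH2:6])=[S:9]>>CO[C:8](=[O:4])[S:9][CH2:6][C:2](c1cccc(F)c1)=[CH2:1]`

`CO[C:8]([O:4][CH2:1][C:2](c1ccccc1)=[CH2:6])=[S:9]>>CO[C:8](=[O:4])[S:9][CH2:6][C:2](c1ccccc1)=[CH2:1]`

One class holds both reactions shown: taken from left to right as drawn, either one is a [3,3] rearrangement of an O-allylic thiono compound to the S-allylic thiolo compound, drawn as one step.

The 3-fluorophenyl member and the phenyl member share one frame: a methoxy group on C8 and an aromatic ring on C2. Take the left-hand side of each. C8 has a single bond to O4 and a double bond to the sulfur atom S9. O4 is bonded to the methylene carbon C1, C1 is bonded to C2, and C2 has a double bond to the terminal methylene carbon C6. S9 is bonded to C8 alone.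

Now the right-hand side of each. S9-C6 is the new bond and O4-C1 is lost, so the three-carbon chain has passed from oxygen to sulfur and is attached by its other end. C8-O4 rises to a double bond and S9-C8 drops to a single bond. C1-C2 rises to a double bond and C2-C6 drops to a single bond. C1 is now the terminal methylene carbon, and C6 is the methylene carbon bonded to sulfur.

The one group that is changed is the aromatic ring. The phenyl member has a plain phenyl group on C2. The 3-fluorophenyl member has a fluorine on that ring, two ring positions away from the carbon bonded to C2. On both sides the ring sits on C2, an atom with two bonds that change, and next to C1, where a bond is lost, and C6, where a bond forms. The fluorine sits on a ring carbon, and no bond to that carbon changes.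

Two reaction energies within 1.0 kcal/mol of each other are too close to call; otherwise the more negative one is named as the lower; reactants and products keep the structures optimised at B3LYP-D3(BJ)/def2-SVP, where their harmonic frequencies are computed as well; both reaction energies are defined alike: the difference between the reactant and the product, each at its lowest located minimum, with the left-hand side subtracted; the four reaction energies are computed at B3LYP-D3(BJ)/def2-SVP for the gas phase; each free energy is that of ideal gases at 1 atm and 298.15 K.

The reaction energies in electronic energy are -17.7 kcal/mol (the 3-fluorophenyl member) and -15.3 kcal/mol (the phenyl member), so that the 3-fluorophenyl member lies 2.4 kcal/mol lower.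

For the reaction energy in free energy the calculation returns -18.5 kcal/mol for the 3-fluorophenyl member and -15.8 kcal/mol for the phenyl member; the 3-fluorophenyl member's reaction energy is the lower of the two, by 2.7 kcal/mol.

The difference, the phenyl member's reaction energy less the 3-fluorophenyl member's, is itself a reaction energy: that of a formal exchange, the phenyl member's reaction run forwards and the 3-fluorophenyl member's run backwards.

On going from electronic energy to free energy the reaction energy of the 3-fluorophenyl member shifts by -0.8 kcal/mol, the one of the phenyl member by -0.5 kcal/mol; that takes the difference from +2.4 kcal/mol to +2.7 kcal/mol: a change of 0.3 kcal/mol.

For 155 counted pairs from 135 reactions of the class, the median shift of a reaction energy is 0.9 kcal/mol in size, the median change of a difference 0.6 kcal/mol; eight in ten differences change by 1.2 kcal/mol or less; ranking is possible in electronic energy for 72 pairs: in free energy the ranking comes out the same in 55, opposite in 1, too close to call in 16; the pairs counted for the class include this pair.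

For a pair of the class that was not counted, estimate the difference in free energy by the one in electronic energy; eight times out of ten the two lie within 1.2 kcal/mol; the ranking is kept in 55 of 72 ranked pairs; a difference changes by 0.6 kcal/mol in the median, a reaction energy on its own shifts by 0.9 kcal/mol: more, though not twice as much; agreement between the two settings is counted; the accuracy of the harmonic treatment is a separate matter.

The rule, applied to this pair, misses by 0.3 kcal/mol, within the 1.2 kcal/mol allowed; the ranking is the same both times: the 3-fluorophenyl member lies lower in electronic energy and in free energy.

How often such an estimate holds was counted on some computed cases of the class; for further cases it may hold less often.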